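`FC(F)(F)[C:4]#[N+:6][S-:8].C/[N:1]=[CH:2]/CC(F)F`

The bonds to make and break lie among the labelled atoms C4, N6, S8, N1 and C2: `FC(F)(F)[C:4]#[N+:6][S-:8].C/[N:1]=[CH:2]/CC(F)F>>C[N:1]1[S:8][N:6]=[C:4](C(F)(F)F)[C@@H:2]1CC(F)F`. The step drawn here, read from left to right, is a 1,3-dipolar cycloaddition of a nitrile sulfide to an imine. This way round is one of two ways in which these two partners could add; calculation alone does not settle which way such partners take in an experiment.

The nitrile sulfide is a three-atom chain of C4, N6 and S8, with a positive formal charge on N6 and a negative one on S8. C4 carries the trifluoromethyl group. In the imine, N1 carries a methyl group, and C2 carries one hydrogen and a methylene group joined to a carbon with two fluorines. Two bonds form: C4-C2 and S8-N1. No pair of atoms comes apart in the drawing. C4-N6, a triple bond in the nitrile sulfide, is a double bond in the product, and C2-N1 drops to a single bond. The product is one neutral molecule with no formal charges, built on a five-membered ring of one sulfur, two nitrogens and two carbons. S8 stands between N6 and N1, with a single bond to each. C2 is a stereocentre in the product, drawn with one configuration, and its four different neighbours are N1, C4, the hydrogen and the methylene group.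

Electronic energies in the gas phase are used throughout; by reaction energy is meant the difference between the separate, relaxed molecules of the two sides; the geometries come from B3LYP-D3(BJ)/def2-SVP and stay the same at both levels. From B3LYP-D3(BJ)/def2-SVP to ωB97M-V/def2-TZVP this step's reaction energy goes from -39.4 kcal/mol to -48.9 kcal/mol: the reaction energy shifts by -9.5 kcal/mol. In this class, with 69 steps counted, the shift has a median of -5.4 kcal/mol, eight of ten from -6.8 kcal/mol to -4.4 kcal/mol; this step, not one of those counted, lies under that span. For a further step in this class, the estimate of the reaction energy at ωB97M-V/def2-TZVP is the value at B3LYP-D3(BJ)/def2-SVP less 5.4 kcal/mol, give or take 1.4 kcal/mol (how far that span reaches from its median); such a margin covers the move from one level to the other and says nothing of the error left at the second. Applied to this step, the rule turns -39.4 kcal/mol into -44.8 kcal/mol (less 5.4 kcal/mol); at ωB97M-V/def2-TZVP the calculation gives -48.9 kcal/mol; the difference, 4.1 kcal/mol, is outside the margin.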